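Start with the two partners as drawn. In `N#CC[C:4]#[N+:7][S-:8]` and in `C[C:4]#[N+:7][S-:8]` the reacting chain runs C4, N7, S8, with a positive charge drawn on N7 and a negative charge on S8. The other partner, `O=C/[CH:1]=[CH:6]/c1ccco1`, is the same in both reactions: C1 carries the aldehyde group, C6 carries the furan ring, and the two are joined by a double bond. Two bonds form, C4-C1 and S8-C6, while C4-N7 drops to a double bond and C1-C6 drops to a single bond. The product `N#CCC1=NS[C@@H](c2ccco2)[C@@H]1C=O` holds a new five-membered ring.

The two reactions differ only in the group on C4, which gives a cyanomethyl member and a methyl member. That group sits directly on an atom that gains a bond, and in the cyanomethyl member a methylene stands between C4 and the cyano group.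

The forecaster reasoned that the methyl group would release electrons weakly and help the dipole donate into the enal. It expected the cyano group to pull electron density away and to make S8 less nucleophilic toward C6. It reasoned that the methylene would limit that pull. The forecaster concluded that the methyl member should have the lower barrier, and that the methylene should limit the gap.

Energies are given in electronic energy at ωB97M-V/def2-TZVP//B3LYP-D3(BJ)/def2-SVP in the gas phase, unless something else is named, and a barrier is counted from the separated molecules. The blind forecast that the methyl member would have the lower barrier does not hold: the barrier in electronic energy above the separated molecules at ωB97M-V/def2-TZVP//B3LYP-D3(BJ)/def2-SVP in the gas phase for the cyanomethyl member, 1.5 kcal/mol, is lower than that for the methyl member, 5.3 kcal/mol. On the size of the gap, the blind forecast of 1.2 kcal/mol for the gap by which the methyl member would lie below the other, both barriers taken in electronic energy above the separated molecules at ωB97M-V/def2-TZVP//B3LYP-D3(BJ)/def2-SVP in the gas phase, came out 5.0 kcal/mol too large. Across the pair, the barrier in electronic energy above the separated molecules at ωB97M-V/def2-TZVP//B3LYP-D3(BJ)/def2-SVP in the gas phase of the methyl member lies 3.8 kcal/mol above that of the cyanomethyl member.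

Now the two transition states, bond by bond. For what comes next, the bond orders are of Wiberg's kind, in the IAO basis, at B3LYP-D3(BJ)/def2-SVP. The varied group stands on C4, and the bond to ask about next is the one that forms at that atom, C4-C1. In the calculation, the two members are about the same in the C4-C1 distance and the share of its change in bond order that C4-C1 has made, all at the transition state.

The other new bond is S8-C6, at the sulfur end of the chain. Its computed distance differs: S8-C6 at the transition state of the cyanomethyl member, 2.84 Å, is longer than that bond at the transition state of the methyl member, 2.69 Å. By bond order, the share of its change in bond order that S8-C6 has made at the transition state of the methyl member, 30%, is larger than that at the transition state of the cyanomethyl member, 24%. For the position on the path, the transition state is early in both members.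

Next comes the end of the step, the ring product. Here the reaction energy in electronic energy between the separate, relaxed molecules of the two sides at ωB97M-V/def2-TZVP//B3LYP-D3(BJ)/def2-SVP in the gas phase for the cyanomethyl member, -50.8 kcal/mol, is lower than that for the methyl member, -41.4 kcal/mol. Turning to the barriers at the level of the geometries, the barrier in electronic energy above the separated molecules at B3LYP-D3(BJ)/def2-SVP in the gas phase for the methyl member, 0.4 kcal/mol, is higher than that for the cyanomethyl member, -4.2 kcal/mol.

And how does the S8-C6 distance at the transition state sit beside the barrier?

In this pair the lower barrier in electronic energy above the separated molecules at ωB97M-V/def2-TZVP//B3LYP-D3(BJ)/def2-SVP in the gas phase goes with the longer S8-C6 distance at the transition state.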